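Let's put the step on the board: `C/[N:6]=[N+:7](\C)[N-:5]c1ccc(F)cc1.Cl[C:3]#[CH:2]>>C[N:6]1[N:7](C)[N:5](c2ccc(F)cc2)[C:3](Cl)=[CH:2]1`. Start with the reacting atoms. N5 carries the formal negative charge and a fluorophenyl ring, N7 next to it carries the formal positive charge and a methyl group, and N6, joined to N7, carries a methyl group of its own. On the alkyne, C3 carries chlorine and C2 carries hydrogen.

As drawn, from left to right, this step is a 1,3-dipolar cycloaddition of an azimine to an alkyne.

Two bonds form: N6-C2 and N5-C3 are the new bonds. N6-N7 drops to a single bond. C2-C3 is drawn triple on the left and double on the right. In the product, N5, N6, N7, C2 and C3 make up a ring of five atoms, and the product as drawn carries no formal charges.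

We have a saddle point for this step, with the reacting atoms in a ring of five atoms. It and the minima on both sides were optimised at B3LYP-D3(BJ)/def2-SVP, and every other level we look at is a single point on those geometries. So we have three questions. How high does the saddle point stand above the two molecules? What is the reaction energy? How far do these numbers differ from level to level?

Barriers are counted from the separated molecules; unless something else is named they are given in electronic energy, in the gas phase, at B3LYP-D3(BJ)/def2-SVP. For the step on the board, the calculation finds an 11.9 kcal/mol barrier in electronic energy above the separated molecules at B3LYP-D3(BJ)/def2-SVP in the gas phase. Between its two sides we have a reaction energy of -58.8 kcal/mol in electronic energy between the separate, relaxed molecules of the two sides at B3LYP-D3(BJ)/def2-SVP in the gas phase.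

Next comes B3LYP-D3(BJ)/6-31G(d), which has the same functional and another basis set. Its single point yields a 10.7 kcal/mol barrier in electronic energy above the separated molecules at B3LYP-D3(BJ)/6-31G(d)//B3LYP-D3(BJ)/def2-SVP in the gas phase. For the two sides of the step, the calculation has a reaction energy of -59.3 kcal/mol in electronic energy between the separate, relaxed molecules of the two sides at B3LYP-D3(BJ)/6-31G(d)//B3LYP-D3(BJ)/def2-SVP in the gas phase. Set against B3LYP-D3(BJ)/def2-SVP, B3LYP-D3(BJ)/6-31G(d)//B3LYP-D3(BJ)/def2-SVP lowers the barrier, counted from the separated molecules, by 1.2 kcal/mol, both in electronic energy in the gas phase.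

Now we write up M06-2X/def2-TZVP, with another functional and another basis set. Its single point comes to a 17.2 kcal/mol barrier in electronic energy above the separated molecules at M06-2X/def2-TZVP//B3LYP-D3(BJ)/def2-SVP in the gas phase. The two sides of the step stand at a reaction energy of -56.9 kcal/mol in electronic energy between the separate, relaxed molecules of the two sides at M06-2X/def2-TZVP//B3LYP-D3(BJ)/def2-SVP in the gas phase. Set against B3LYP-D3(BJ)/def2-SVP, M06-2X/def2-TZVP//B3LYP-D3(BJ)/def2-SVP raises the barrier, counted from the separated molecules, by 5.3 kcal/mol, both in electronic energy in the gas phase.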